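Two bonds have to form and one has to break in `COC(OC)[C:9]#[CH:4].C[BH:8]C>>COC(OC)/[CH:9]=[CH:4]/[B:8](C)C`: C4-B8 and C9-H8 form, and B8-H8 breaks. The step drawn here, read from left to right, is a hydroboration of an alkyne by a free monomeric borane, boron and hydrogen adding to one side over four centres. The two partners are `C#CC(OC)OC` and `CBC`, and the structure drawn on the right is `COC(/C=C/B(C)C)OC`.

On the left, C4 is the terminal carbon of the triple bond and keeps its own hydrogen on both sides, while C9 carries the carbon with the two methoxy groups. B8 carries two methyl groups and H8. On the right, B8 stands on C4 and the former H8 stands on C9, so the hydrogen leaves boron for the carbon that boron does not take. Counted from the drawing, boron carries three substituents on both sides: H8 is replaced by C4. C4-C9 is drawn triple on the left and double on the right. As drawn on the right, B8 and the carbon with the methoxy groups stand on opposite sides of C4-C9. The methoxy groups and the methyl groups on boron keep all their bonds as drawn. The atoms to watch are C4, C9, B8 and H8.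

Three matters stay open from the drawing: where the transition state lies, how high it stands, and how far the bond changes have come there. For the numbers that answer them, here the level is B3LYP-D3(BJ)/def2-SVP in the gas phase, energies are told in electronic energy and a barrier is measured from the complex of the two partners, save where something else is named. Beside that, bond orders are Wiberg bond orders in the IAO basis.

Where does the transition state lie? 26% of the stretch of the path in which the bonds change lies before the transition state. What do C4-B8, C9-H8 and B8-H8 look like there? At 26% of the stretch of the path in which the bonds change, the electronic energy at B3LYP-D3(BJ)/def2-SVP in the gas phase is 5.9 kcal/mol above the complex of the two partners, with C4-B8 at 1.88 Å (bond order 0.44), C9-H8 at 2.02 Å (0.06), B8-H8 at 1.23 Å (0.84).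

How high is that transition state? The calculation gives a barrier of 5.9 kcal/mol above the complex of the two partners, in electronic energy at B3LYP-D3(BJ)/def2-SVP in the gas phase. Beside it stands a barrier of 5.7 kcal/mol above the complex of the two partners, in electronic energy at ωB97M-V/def2-TZVP//B3LYP-D3(BJ)/def2-SVP in the gas phase.

How far have the bond changes come at the transition state? Judged by how far the bond changes have come at the transition state, 20% on average (under 40% early, over 60% late), the transition state is early; the per cent of the stretch says where it lies on the way, which is another measure. The comparison runs through C4-B8: at the transition state, C9-H8 is less advanced than C4-B8, and at the transition state, B8-H8 is less advanced than C4-B8. The path has a single stage.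

Then C9-H8 and B8-H8 are the bonds to read, with C4-B8 beside them: at 99% of the stretch of the path in which the bonds change, the electronic energy at B3LYP-D3(BJ)/def2-SVP in the gas phase is 32.3 kcal/mol below the complex of the two partners, with C4-B8 at 1.57 Å (bond order 0.98), C9-H8 at 1.10 Å (0.89), B8-H8 at 2.13 Å (0.04). The path goes on beyond the point at 99% of that stretch: the energy there is still 19.3 kcal/mol above the minimum at the product end of the path. The computed path has a reaction energy that comes to -51.6 kcal/mol between the minima at the two ends of the path, in electronic energy at B3LYP-D3(BJ)/def2-SVP in the gas phase.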